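`[Cl:9][C:6][Cl:1].CC(C)(C)C[C:8]#[CH:4]`

Start with what you can read off the drawing. C6 carries two chlorine atoms, Cl9 and Cl1, and no other substituent. C4 is the end of the triple bond and bears one hydrogen. C8, its partner in that triple bond, bears a methylene group, and the methylene leads on to a tert-butyl group. Here is the reaction as drawn: `[Cl:9][C:6][Cl:1].CC(C)(C)C[C:8]#[CH:4]>>CC(C)(C)C[C:8]1=[CH:4][C@@:6]1([Cl:9])[Cl:1]`. As drawn, from left to right, this step is an addition of a singlet carbene to an alkyne (a cyclopropene forms).

What has to happen? Two bonds form, C6-C4 and C6-C8. The product holds a three-membered ring with one double bond in it.

How high should the barrier be? The forecaster reasoned that the chlorine lone pairs stabilised the carbene and made it less reactive than simpler carbenes. It expected a real barrier toward the alkyne for that reason. The alkyl group on the triple bond should raise the nucleophilicity of the alkyne a little and should lower the barrier slightly. The forecaster judged that the quaternary centre stood too far away to matter much at the transition state.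

And the overall energy? The forecaster argued that turning a divalent carbon into a tetravalent one would be strongly exothermic. It expected that gain to outweigh the cost of the three-membered ring.

Now to the energies: what follows is electronic energy at ωB97M-V/def2-TZVP on geometries from B3LYP-D3(BJ)/def2-SVP in the gas phase wherever nothing else is named, with each barrier counted from the separated molecules. How high is the saddle point? The calculation arrives at a barrier in electronic energy above the separated molecules at ωB97M-V/def2-TZVP//B3LYP-D3(BJ)/def2-SVP in the gas phase that comes to 3.8 kcal/mol. The blind forecast of 7.0 kcal/mol for the barrier in electronic energy above the separated molecules at ωB97M-V/def2-TZVP//B3LYP-D3(BJ)/def2-SVP in the gas phase lies 3.2 kcal/mol over the calculated value.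

You can quote that same saddle point in several kinds of energy. The vibrational ground state brings you to a barrier in electronic energy with zero-point energy above the separated molecules at ωB97M-V/def2-TZVP//B3LYP-D3(BJ)/def2-SVP in the gas phase that comes to 4.5 kcal/mol. One rung on, you meet a barrier in enthalpy above the separated molecules at ωB97M-V/def2-TZVP//B3LYP-D3(BJ)/def2-SVP in the gas phase that comes to 4.3 kcal/mol.

Which quantity do you want for a rate? The activation term that enters a rate is the gap between the saddle point and the starting molecules at a given temperature, with all thermal motion counted. The first version you meet is a barrier in free energy (harmonic, 1 atm) above the separated molecules at ωB97M-V/def2-TZVP//B3LYP-D3(BJ)/def2-SVP in the gas phase that comes to 15.8 kcal/mol. A second treatment of the vibrations gives a barrier in free energy (low modes after Grimme, 1 atm) above the separated molecules at ωB97M-V/def2-TZVP//B3LYP-D3(BJ)/def2-SVP in the gas phase that comes to 16.7 kcal/mol. Change the standard state and you read a barrier in free energy (harmonic, 1 M) above the separated molecules at ωB97M-V/def2-TZVP//B3LYP-D3(BJ)/def2-SVP in the gas phase that comes to 13.9 kcal/mol. Its partner is a barrier in free energy (low modes after Grimme, 1 M) above the separated molecules at ωB97M-V/def2-TZVP//B3LYP-D3(BJ)/def2-SVP in the gas phase that comes to 14.8 kcal/mol.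

Where does the step lead? The path ends with a -63.8 kcal/mol reaction energy in electronic energy between the minima at the two ends of the path at ωB97M-V/def2-TZVP//B3LYP-D3(BJ)/def2-SVP in the gas phase. The same two minima show a -68.5 kcal/mol reaction energy in electronic energy between the minima at the two ends of the path at B3LYP-D3(BJ)/def2-SVP in the gas phase. The step carries a -67.5 kcal/mol reaction energy in electronic energy between the separate, relaxed molecules of the two sides at ωB97M-V/def2-TZVP//B3LYP-D3(BJ)/def2-SVP in the gas phase. The blind forecast of -36.0 kcal/mol for the reaction energy in electronic energy between the separate, relaxed molecules of the two sides at ωB97M-V/def2-TZVP//B3LYP-D3(BJ)/def2-SVP in the gas phase lies 31.5 kcal/mol over the calculated value.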